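Which groups sit on the atoms that react? The bromo member runs as `Br[c:8]1[n:6][n:7][cH:2][n:9][n:1]1.CO[C:4]#[CH:10]>>CO[C:4]1=[CH:10][C@:8]2(Br)[N:6]=[N:7][C@H:2]1[N:9]=[N:1]2`. Its ring `Br[c:8]1[n:6][n:7][cH:2][n:9][n:1]1` holds four nitrogens and two carbons, and the two carbons stand opposite each other. C2 carries a hydrogen and C8 carries the bromine. The other molecule, `[CH:10]#[C:4]OC`, is an alkyne: C4 carries the methoxy group and C10 carries a hydrogen.

What do the four members share? Two bonds form, C8-C10 and C2-C4, and they join the two alkyne carbons to the two ring carbons. The product `CO[C:4]1=[CH:10][C@:8]2(Br)[N:6]=[N:7][C@H:2]1[N:9]=[N:1]2` is bicyclic, with C8 and C2 at its bridgeheads and three two-atom bridges between them. Within the old ring, N1-N9 rises to a double bond and N6-N7 rises to a double bond. C8-N1, C8-N6, N7-C2 and N9-C2 drop to single bonds, and the alkyne's C4-C10 drops from a triple to a double bond. C8 and C2 each end with four single bonds.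

What differs from member to member? The group on C8, and nothing else: C2, C4 and C10 bear the same groups throughout. The ethyl member `CC[c:8]1[n:6][n:7][cH:2][n:9][n:1]1` has a two-carbon chain on C8. The hydroxymethyl member `OC[c:8]1[n:6][n:7][cH:2][n:9][n:1]1` has a single carbon there, and that carbon bears a hydroxyl group, with one atom between the oxygen and C8. The propyl member `CCC[c:8]1[n:6][n:7][cH:2][n:9][n:1]1` has a three-carbon chain on C8. Three members attach carbon to C8, while the bromo member attaches bromine itself.

What should that difference do to the barrier? The forecaster reasoned that the methoxy group would make the alkyne supply electrons and the ring accept them. Anything that made the ring carbons more electrophilic should lower the barrier, and anything pushing density into the ring should raise it. The bromo group was expected to make the ring the best acceptor of the four, because it should withdraw electrons inductively at a reacting carbon. The forecaster argued that the hydroxyl oxygen would pull density inductively and give the hydroxymethyl member second place. Ethyl and propyl were expected to act as plain alkyl donors with close barriers, and the forecaster thought that propyl would be marginally worse. The expected order from easiest to hardest was bromo, hydroxymethyl, ethyl, propyl.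

How high are the barriers? Unless something else is named, an energy here is an electronic energy at ωB97M-V/def2-TZVP on geometries from B3LYP-D3(BJ)/def2-SVP in the gas phase and a barrier is counted from the separated molecules. The blind forecast that the barriers would rise in the order the bromo member, the hydroxymethyl member, the ethyl member and the propyl member does not hold: in rising order of the barrier in electronic energy above the separated molecules at ωB97M-V/def2-TZVP//B3LYP-D3(BJ)/def2-SVP in the gas phase: the hydroxymethyl member, 13.8 kcal/mol; the bromo member, 15.9 kcal/mol, and the propyl member, 16.2 kcal/mol, and the ethyl member, 16.3 kcal/mol, about the same. The calculation finds a range of 2.5 kcal/mol between the lowest and the highest value of the barrier in electronic energy above the separated molecules at ωB97M-V/def2-TZVP//B3LYP-D3(BJ)/def2-SVP in the gas phase in the series.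

What about the whole step, from the separated molecules to the adduct? Every member ends in the same bicyclic frame, and the group on C8 is the one difference between the products. In rising order of the reaction energy in electronic energy between the separate, relaxed molecules of the two sides at ωB97M-V/def2-TZVP//B3LYP-D3(BJ)/def2-SVP in the gas phase: the hydroxymethyl member, -50.5 kcal/mol, and the bromo member, -49.8 kcal/mol, about the same; the ethyl member, -48.7 kcal/mol, and the propyl member, -48.5 kcal/mol, about the same.

Next comes the saddle point itself. The bond orders are of Wiberg's kind, in the IAO basis, at B3LYP-D3(BJ)/def2-SVP. How far have the two new bonds come there? The two forming bonds have made 30% of their change in bond order on average at the transition state of the bromo member, and the two forming bonds have made 30% of their change in bond order on average at the transition state of the hydroxymethyl member. For the two plain carbon chains, the two forming bonds have made 29% of their change in bond order on average at the transition state of the ethyl member, and the two forming bonds have made 29% of their change in bond order on average at the transition state of the propyl member. The transition state is early in all four members.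

Do the two new bonds share the change evenly, or does one of them run ahead of the other? The measure for this is the synchronicity, and the calculation arrives at a synchronicity of 0.97 at the transition state of the bromo member and a synchronicity of 0.99 at the transition state of the ethyl member. Beside these stand a synchronicity of 0.97 at the transition state of the hydroxymethyl member and a synchronicity of 1.00 at the transition state of the propyl member. Bond by bond, at the transition state of the bromo member, C2-C4 and C8-C10 are about equally far along, and at the transition state of the ethyl member, C8-C10 and C2-C4 are about equally far along. C8-C10 and C2-C4 are about equally far along at the transition state of the hydroxymethyl member, and C8-C10 and C2-C4 are about equally far along at the transition state of the propyl member.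

One question of geometry remains: how far apart do the atoms of the new bond at the varied position stand at the saddle point? In rising order of the length of C8-C10 at the transition state: the hydroxymethyl member, 2.17 Å; the ethyl member, 2.21 Å, and the propyl member, 2.21 Å, and the bromo member, 2.23 Å, about the same.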